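`C/[N:8]=[C:2](\c1ccccc1F)[O:7][c:3]1ccccc1>>C[N:8]([C:2](c1ccccc1F)=[O:7])[c:3]1ccccc1`

`C/[N:8]=[C:2](\c1ccc(C#N)cc1)[O:7][c:3]1ccccc1>>C[N:8]([C:2](c1ccc(C#N)cc1)=[O:7])[c:3]1ccccc1`

The pair shown is made of two reactions of a single class: from left to right as drawn, a Chapman rearrangement each time.

Same in both the 2-fluorophenyl member and the 4-cyanophenyl member: the four atoms whose bonds change, C2, O7, N8 and C3. On the left-hand side each member has C2 double-bonded to N8 and single-bonded to O7. O7 links C2 to C3, a carbon of an unsubstituted phenyl ring, and N8 carries a methyl group. On the right-hand side each member is a tertiary amide: C2 is a carbonyl carbon with O7 as its oxygen, and N8 is bonded to C2, to C3 and to the methyl group.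

Bond changes, told once for both members. C3-N8 is a new bond, absent on the left-hand side. C3-O7 is lost. C2-N8 drops to a single bond. O7-C2 rises to a double bond.

The one changed group is the aryl group on C2. In the 2-fluorophenyl member, fluorine stands on the ring carbon next to the one bonded to C2. In the 4-cyanophenyl member, a cyano group stands on the ring carbon opposite the one bonded to C2. On both sides of each reaction the aryl group sits directly on C2, an atom whose bonds change. The fluorine and the cyano group are further off, out on that ring, on no atom whose bonds change.

The level B3LYP-D3(BJ)/def2-SVP and the gas phase are common to the four reaction energies; a reaction energy is, for both members, the difference between the reactant and the product, each at its lowest located minimum, left-hand side subtracted from right-hand side; a difference of 1.0 kcal/mol or less is too close to call; above that, the lower reaction energy is the more negative or less positive one; structures are not part of the comparison: reactants and products are those of B3LYP-D3(BJ)/def2-SVP, and so are the harmonic frequencies; the conditions behind a free energy are an ideal gas at 1 atm for each molecule, and 298.15 K.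

The 2-fluorophenyl member's reaction energy in electronic energy amounts to -22.0 kcal/mol, the 4-cyanophenyl member's to -22.6 kcal/mol; with a difference of 0.6 kcal/mol no lower member is named.

For the reaction energy in free energy the calculation returns -21.0 kcal/mol for the 2-fluorophenyl member and -22.3 kcal/mol for the 4-cyanophenyl member; the two differ by 1.3 kcal/mol, with the 4-cyanophenyl member the lower.

On paper, the 4-cyanophenyl member's reaction forwards and the 2-fluorophenyl member's backwards add up to an exchange, whose energy is the 4-cyanophenyl member's reaction energy less the 2-fluorophenyl member's.

The 2-fluorophenyl member's reaction energy shifts by +1.0 kcal/mol between electronic energy and free energy; the 4-cyanophenyl member's shifts by +0.3 kcal/mol; with its sign, the difference is -0.6 kcal/mol before and -1.3 kcal/mol after the change, 0.7 kcal/mol apart.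

In this class, where 178 pairs of 132 reactions are counted, the median shift of a reaction energy is 1.0 kcal/mol in size, the median change of a difference 0.5 kcal/mol; eight in ten differences change by 0.9 kcal/mol or less; a lower member is named in electronic energy in 67 pairs; in free energy that member stays lower in 55, gives way in none, and the call is too close in 12; this pair was itself counted.

Looking ahead to the next pair of this class, take the difference as it stands in electronic energy and use that value in free energy: eight pairs out of ten stay within 0.9 kcal/mol; in 55 of the 67 ranked pairs the lower member stays the same; for a single reaction energy the median shift is 1.0 kcal/mol, two times the difference's 0.5 kcal/mol or more; the accuracy of the harmonic treatment is not what these counts test.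

This pair: a change of 0.7 kcal/mol in the difference, within the 0.9 kcal/mol that covers eight pairs in ten; and a ranking is possible in free energy (the 4-cyanophenyl member lower) but not in electronic energy.

How often such an estimate holds was counted on some computed cases of the class; for further cases it may hold less often.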